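`Clc1ccc([C@@:2]23[CH:4]=[CH:8][C@@H:6]([CH:5]=[CH:11]2)[CH2:10][CH2:7]3)cc1`

A chlorophenyl group, its chlorine opposite the point of attachment, sits on C2 in the step as drawn: `Clc1ccc([C@@:2]23[CH:4]=[CH:8][C@@H:6]([CH:5]=[CH:11]2)[CH2:10][CH2:7]3)cc1>>Clc1ccc(-[c:2]2[cH:4][cH:8][cH:6][cH:5][cH:11]2)cc1.[CH2:10]=[CH2:7]`. The step drawn here, read from left to right, is a retro-Diels-Alder loss of an alkene from a bicyclooctadiene to an arene.

The left side is one molecule, a bicyclic skeleton with the chlorophenyl group on one bridgehead, C2, and a lone hydrogen on the other, C6. Three two-carbon bridges join these bridgeheads. In one, C4 is bonded to C2 and C8 to C6, with a double bond between C4 and C8. In another, C11 is bonded to C2 and C5 to C6, with a double bond between C5 and C11. In the third, the methylene carbon C7 is bonded to C2 and the methylene carbon C10 to C6. The right side holds two molecules: a chlorobiphenyl, whose chlorophenyl group is bonded through C2 to a second benzene ring, and ethene, made of C10 and C7. C2-C7 and C6-C10 break, and the drawing shows no link between atoms that were unbonded on the left. C10-C7, single on the left, rises to a double bond in ethene. C2-C4, C2-C11, C8-C6 and C6-C5, single on the left, gain double-bond character in the new benzene ring. C4-C8 and C5-C11, double on the left, stand as ring bonds of that same benzene ring. C2 ends with three neighbours: the chlorophenyl carbon, C4 and C11. C6 ends with C8, C5 and its hydrogen.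

The geometries come from B3LYP-D3(BJ)/def2-SVP and stay the same at both levels; reaction energies are differences between the separate, relaxed molecules of the two sides; electronic energies in the gas phase are used throughout. The reaction energy of this step is -7.3 kcal/mol at B3LYP-D3(BJ)/def2-SVP, -1.9 kcal/mol at ωB97M-V/def2-TZVP; the shift is +5.4 kcal/mol. For this class (149 counted steps), the shift has a median of +3.6 kcal/mol, eight of ten from +2.4 kcal/mol to +5.3 kcal/mol; among those counted, this step lies over that span. For a further step in this class, its reaction energy at B3LYP-D3(BJ)/def2-SVP plus 3.6 kcal/mol stands for the one at ωB97M-V/def2-TZVP, allowing 1.7 kcal/mol, as far as that span reaches from the median; the margin is on the shift between the two levels alone, not on how accurate either level is. For this step the rule yields -7.3 kcal/mol plus 3.6 kcal/mol, that is -3.7 kcal/mol; at ωB97M-V/def2-TZVP the calculation gives -1.9 kcal/mol; the two values lie 1.8 kcal/mol apart, outside the margin.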